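`C[CH:3]=[O:1].N[C:5]#[CH:7]`

Start with the ring, class. Four atoms take part: O1 and C3 of the aldehyde, C5 and C7 of the alkyne. Here is the whole reaction with its labels: `C[CH:3]=[O:1].N[C:5]#[CH:7]>>C[CH:3]1[O:1][C:5](N)=[CH:7]1`.

Read the two partners. The aldehyde `C[CH:3]=[O:1]` carries a methyl group on C3, and C3 is doubly bonded to O1. The alkyne `[CH:7]#[C:5]N` carries an amino group on C5, while C7 is the end that bears the hydrogen. Now read the product, `CC1C=C(N)O1`. It is a ring of four members. You find the methyl group on the ring carbon next to the oxygen, and the amino group on the ring carbon at the other side of the oxygen.

What has to happen to the bonds? Two new bonds form. C3-C7 forms, carbon to carbon. O1-C5 forms, oxygen to carbon. Meanwhile C3-O1 drops to a single bond, and C5-C7, the triple bond of the alkyne, is drawn as a double bond in the product.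

That leaves you with three questions. Do the two new bonds change in one motion or in sequence? Where on the path does the transition state lie? How high is the barrier?

Two conventions are needed for the walk from the reactant end to the product end. On the bonds, bond orders are Wiberg bond orders in the IAO basis. On the energies, unless something else is named, an energy here is an electronic energy at B3LYP-D3(BJ)/def2-SVP in the gas phase, and a barrier is counted from the complex of the two partners.

Take a point in the opening part of the stretch and look at the two gaps across the ring, the carbon-carbon one and the oxygen-carbon one. What does the molecule look like there? In the calculation, 25% into the stretch of the path in which the bonds change, the electronic energy at B3LYP-D3(BJ)/def2-SVP in the gas phase stands at 25.9 kcal/mol above the complex of the two partners; C3-C7 is 1.97 Å long (bond order 0.31), O1-C5 is 2.62 Å long (0.05).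

Put the two lengths side by side, and then the two bond orders. They are yours to compare.

Next, where is the top? According to the computed path, the transition state comes at 49% of the stretch of the path in which the bonds change. Its height comes out as a barrier of 40.9 kcal/mol in electronic energy above the complex of the two partners at B3LYP-D3(BJ)/def2-SVP in the gas phase. A second level on the same geometries yields a barrier of 38.7 kcal/mol in electronic energy above the complex of the two partners at ωB97M-V/def2-TZVP//B3LYP-D3(BJ)/def2-SVP in the gas phase.

Now step beyond the top, toward the product. Keep your eye on the oxygen end of the ring this time, and check the carbon-carbon distance again as well. What do you find? On that side of the path, 74% into the stretch of the path in which the bonds change, the electronic energy at B3LYP-D3(BJ)/def2-SVP in the gas phase stands at 17.4 kcal/mol above the complex of the two partners; C3-C7 is 1.51 Å long (bond order 0.98), O1-C5 is 1.93 Å long (0.59).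

Again, hold these lengths and bond orders against the ones you wrote down at the previous stop, bond by bond. You do the comparing; the values are in front of you.

One question is still open, the one about the sequence of the two ring-closing bonds. Do they move in one motion or in turn? The analysis of the bond orders settles it: along the path C3-C7 changes before O1-C5.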